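Let us read the drawing before anything else. The reactant `N[C:6]1=[C:1](O)[CH2:2][N:5]=[N:8]1` is a five-membered ring with two adjacent nitrogen atoms. C6 carries an amino group and is joined in the ring to N8. C1 carries a hydroxyl group and sits between C6 and the methylene carbon C2. C2 is tied to N5, and N5 is doubly bonded to N8. The product `N[C:6](=[N+:8]=[N-:5])[C:1](O)=[CH2:2]` is an open chain: a diazo unit on C6, with the amino group still there, and next to it an enol carbon C1 with a terminal methylene C2.

What has to happen? One bond, C2-N5, breaks, and no new bond appears. In the drawings C2-C1 rises to a double bond. In the drawings C1-C6 drops to a single bond, and C6-N8 rises to a double bond.

What would one expect from the structures alone? The forecaster pictured the electrons of the stretching bond moving through the pi system of the ring. It reasoned that such a pericyclic-type cleavage would pass a single saddle point with no intermediate. The forecaster thought that the amino and hydroxyl groups would delocalise into the open diazo compound, so the barrier should be pulled down somewhat. The forecaster judged the ring to be the more stable partner, so the opening should still be costly. It reasoned that a climb of this kind would put the saddle point toward the product side.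

Now we walk the path, and we need two conventions. On energies: unless something else is named, an energy here is an electronic energy at B3LYP-D3(BJ)/def2-SVP in the gas phase, and a barrier is counted from the minimum at the reactant end of the path. On bonding: bond orders are Wiberg bond orders in the IAO basis.

We keep our eyes on the methylene carbon and its nitrogen neighbour. Partway into the opening, at 25% of the stretch of the path in which the bonds change the electronic energy at B3LYP-D3(BJ)/def2-SVP in the gas phase is 18.7 kcal/mol above the minimum at the reactant end of the path, with C2-N5 at 1.87 Å (bond order 0.80).

Where is the top? The calculation places it like this: the transition state lies at 62% of the stretch of the path in which the bonds change. For the climb itself we get a 30.6 kcal/mol barrier in electronic energy above the minimum at the reactant end of the path at B3LYP-D3(BJ)/def2-SVP in the gas phase. On the same geometries, the second functional yields a 38.8 kcal/mol barrier in electronic energy above the minimum at the reactant end of the path at ωB97M-V/def2-TZVP//B3LYP-D3(BJ)/def2-SVP in the gas phase.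

Beyond the top we look at the same pair of atoms once again, now at the product end of the stretch: at 100% of the stretch of the path in which the bonds change the electronic energy at B3LYP-D3(BJ)/def2-SVP in the gas phase is 23.4 kcal/mol above the minimum at the reactant end of the path, with C2-N5 at 2.69 Å (bond order 0.11).

That leaves the forecast to be settled. On the height, the blind forecast of 27.0 kcal/mol for the barrier in electronic energy above the minimum at the reactant end of the path at B3LYP-D3(BJ)/def2-SVP in the gas phase was 3.6 kcal/mol too low. The blind forecast that the transition state would be late holds: judged by how far the bond changes have come, the transition state is late. As for the form of the path as a whole, the forecast that the path would run in one stage holds: the path runs in one stage.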